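How high a price does this four-membered ring ask for giving up a single bond? Look at the reaction as drawn: `CO[C@H:2]1[CH:8]=[C:7](c2ccccn2)[C:1]1=O>>CO/[CH:2]=[CH:8]\[C:7](c1ccccn1)=[C:1]=O`. The step drawn here, read from left to right, is an electrocyclic ring opening of a cyclobutenone to a vinylketene.

Start with what you can read off the drawing. The ring holds four carbons: C1 is the carbonyl carbon, C2 carries the methoxy group, C7 carries the pyridine ring, and C8 links C2 to C7. C1 is bonded to both C2 and C7. Which bond goes? C1-C2 breaks, and nothing new forms between separate atoms. What happens to the rest of the ring? Compare the two sides: C8-C2 rises to a double bond, C1-C7 rises to a double bond, and C7-C8 drops to a single bond. Notice where the groups stand: the methoxy group sits on one end of the breaking bond, and the pyridine ring sits on C7, an atom shared by two of the other ring bonds that change. So you have three things to ask. How stretched is the breaking bond at the saddle point? Have the other bonds moved with it? Does charge gather at either end of it?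

Take the distance. The reactant has a C1-C2 distance of 1.58 Å at the reactant end of the path, and the optimised saddle point has a C1-C2 distance of 2.07 Å at the transition state. Now for the bonding itself: by bond order is meant the Wiberg bond order in the IAO basis, by charge the IAO charge, at B3LYP-D3(BJ)/def2-SVP. At the saddle point, C1-C2 has made 53% of its change in bond order at the transition state, with a bond order of 0.43 for C1-C2. And the other three bonds? The same structure has a bond order of 1.25 for C1-C7, a bond order of 1.26 for C8-C2 and a bond order of 1.37 for C7-C8. What about charge? The ring starts with a charge of 0.35 e on C1 at the reactant end of the path, and the saddle point has a charge of 0.37 e on C1 at the transition state. At the other end of the bond, the pair is a charge of 0.04 e on C2 at the reactant end of the path and a charge of 0.00 e on C2 at the transition state. Where does this structure lie on the way? The saddle point is central, and the path runs in one stage.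

Now to the price. Unless something else is named, an energy here is an electronic energy with zero-point energy at ωB97M-V/def2-TZVP on geometries from B3LYP-D3(BJ)/def2-SVP in the gas phase, and a barrier is counted from the minimum at the reactant end of the path. For opening this ring, the calculation gives a barrier of 32.3 kcal/mol in electronic energy with zero-point energy above the minimum at the reactant end of the path at ωB97M-V/def2-TZVP//B3LYP-D3(BJ)/def2-SVP in the gas phase. And where does the step end? It ends with a reaction energy in electronic energy with zero-point energy between the minima at the two ends of the path at ωB97M-V/def2-TZVP//B3LYP-D3(BJ)/def2-SVP in the gas phase that comes to -6.1 kcal/mol.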